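The bonds to make and break in `Clc1ccc(/[N:3]=[CH:6]/[C:1]2=[C:5]([CH3:9])CCC2)cc1>>Clc1ccc([NH:3]/[CH:6]=[C:1]2/CCC[C:5]2=[CH2:9])cc1` are H9-N3, which forms, and H9-C9, which breaks. As drawn, from left to right, this step is a [1,5] sigmatropic shift of hydrogen from a methyl group, cis to the imine carbon and facing the lone pair of nitrogen, to the nitrogen of a 1-azadiene, giving a dienamine. The starting material is an imine. N3 carries a para-chlorophenyl group, with the chlorine on the ring carbon opposite N3, and N3 is double-bonded to C6, a carbon with one hydrogen of its own. N3 carries no hydrogen in the starting imine. C6 is joined by a single bond to C1, and C1 is double-bonded to C5. C1 and C5 are neighbours in a five-membered carbon ring, a cyclopentene closed by three methylene groups. Neither C1 nor C5 carries a hydrogen, and each is tied to one of those ring methylene groups. C5 bears the methyl carbon C9, and H9 is one of the three hydrogens on C9. The two double bonds, C6-N3 and C5-C1, are linked through the single bond C1-C6. Read along the chain, the atoms run C9, C5, C1, C6, N3, and H9 ends up at the other end of that chain. The double bonds change places along it: C9-C5 rises to a double bond, C1-C6 rises to a double bond, C5-C1 drops to a single bond and C6-N3 drops to a single bond. New in the product: N3 bears the former H9 beside the aryl group, C9 is a methylene end with two hydrogens, and the ring carries two exocyclic double bonds, at C1 and at C5. The two barriers told here count from the reactant at its lowest located minimum; in this class one molecule passes through the saddle point; all at B3LYP-D3(BJ)/def2-SVP, geometries and harmonic frequencies too, as an ideal gas at 298.15 K and 1 atm. A Gibbs free energy of activation adds to the electronic barrier the changes in zero-point energy, thermal enthalpy and, times minus the temperature, entropy. In free energy the barrier of this step reads 27.4 kcal/mol, in electronic energy 29.1 kcal/mol: they differ by the correction, -1.7 kcal/mol. 193 steps counted for the class: a median correction of -1.8 kcal/mol, four in five between -2.2 kcal/mol and -1.2 kcal/mol; this step's correction lies inside that range. Take 1.8 kcal/mol off a further step's electronic barrier to estimate its barrier in free energy; of the class's counted steps at least four in five lay within the margin, 0.6 kcal/mol. Here: 27.3 kcal/mol with the median correction, 27.4 kcal/mol by the calculation: 0.1 kcal/mol apart, inside the margin.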